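`O=[C:4]=[CH:9]C(F)(F)F.Fc1cc(F)cc([CH:8]=[O:2])c1>>O=[C:4]1[C@@H:9](C(F)(F)F)[C@@H:8](c2cc(F)cc(F)c2)[O:2]1`

`O=[C:4]=[CH:9]F.Fc1cc(F)cc([CH:8]=[O:2])c1>>O=[C:4]1[C@H:9](F)[C@H:8](c2cc(F)cc(F)c2)[O:2]1`

Read from left to right, both reactions drawn here are of one class: each is a [2+2] cycloaddition of a ketene with a carbonyl compound to a beta-lactone.

The single change from the trifluoromethyl member to the fluoro member is the group on C9: a trifluoromethyl group in the one, a fluorine atom in the other. C9 is one of the atoms that gain a bond, so the changed group sits directly on a reacting atom. In each member the ketene carries that group and one hydrogen on C9; C9 is doubly bonded to C4, and C4 is doubly bonded to an oxygen atom. The partner is the same in both reactions: a benzaldehyde with a fluorine atom at each meta position. Its formyl group holds the carbonyl carbon C8, which bears one hydrogen and the aromatic ring, and the carbonyl oxygen O2. The two ring fluorines stand further off from the reacting atoms. Two bonds form, C9-C8 and C4-O2. C9-C4 drops to a single bond, and C8-O2 drops to a single bond. Each product holds a four-membered ring, a beta-lactone. That ring runs from C4 through C9 and C8 to O2 and back to C4. C4 keeps its outer oxygen as a carbonyl group, C8 bears the difluorophenyl ring, and C9 bears the varied group. Both C8 and C9 are stereocentres, each drawn with one configuration.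

For either member a barrier is the height above the separated molecules; gaps of 1.0 kcal/mol or less are left uncalled; the kind of energy and the medium stay the same throughout: electronic energy, in the gas phase; one set of geometries, from B3LYP-D3(BJ)/def2-SVP, serves both levels.

At B3LYP-D3(BJ)/def2-SVP, the trifluoromethyl member has a barrier of 20.8 kcal/mol and the fluoro member one of 8.1 kcal/mol; the gap is 12.7 kcal/mol, and the lower barrier is the fluoro member's.

At B3LYP-D3(BJ)/def2-TZVP one finds a barrier of 23.9 kcal/mol for the trifluoromethyl member and of 10.6 kcal/mol for the fluoro member; the fluoro member's is the lower by 13.3 kcal/mol.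

From B3LYP-D3(BJ)/def2-SVP to B3LYP-D3(BJ)/def2-TZVP the trifluoromethyl member's barrier moves by +3.1 kcal/mol and the fluoro member's by +2.5 kcal/mol; the gap between the two, counted as the fluoro member's barrier less the trifluoromethyl member's, changes from -12.7 kcal/mol to -13.3 kcal/mol, by 0.6 kcal/mol.

Among 461 counted pairs that 357 reactions of the class form, the sizes of the moves have these medians: 2.8 kcal/mol for a barrier, 0.4 kcal/mol for a gap; for eight of ten gaps the move is 0.8 kcal/mol or less; 338 of the pairs have a gap that is called at B3LYP-D3(BJ)/def2-SVP: at B3LYP-D3(BJ)/def2-TZVP the order is kept in 323 of these, turned round in none and too close to call in 15; this pair is among those counted.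

As for a further pair of this class, the gap at B3LYP-D3(BJ)/def2-SVP stands for the gap at B3LYP-D3(BJ)/def2-TZVP, give or take 0.8 kcal/mol in eight cases of ten; the barriers themselves move at least twice as far: 2.8 kcal/mol in the median against 0.4 kcal/mol; how true either level is lies outside these numbers.

The gap of this pair moves by 0.6 kcal/mol, which lies within the 0.8 kcal/mol that covers eight cases of ten; the fluoro member has the lower barrier at B3LYP-D3(BJ)/def2-SVP and at B3LYP-D3(BJ)/def2-TZVP alike: the order holds.

How often such an estimate holds was counted on some computed cases of the class; for further cases it may hold less often.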